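The first thought on seeing `O=c1c([c:9](oc2c1cccc2)[O-:1])CCCCc1ccccc1OC.[Br:2][CH2:8]C=C>>c12ccccc2c(c([c:9](o1)[O:1][CH2:8]C=C)CCCCc1c(OC)cccc1)=O.[Br-:2]` would be of the anionic oxygen O1 as the attacking atom and of C8 as its target, with bromide leaving. What happens here is an SN2 attack on an alkyl halide by an aryloxide. In the substrate, `c1cccc(c1CCCCc1c(=O)c2c(cccc2)o[c:9]1[O-:1])OC`, O1 carries the formal negative charge and stands on the ring carbon C9, which also bears the ring oxygen. In the allyl bromide, `[Br:2][CH2:8]C=C`, C8 bears Br2 and a vinyl group. Between the two sides of the drawing, O1-C8 forms and C8-Br2 breaks, and bromide leaves as an ion beside the product `o1c(c(c(c2ccccc12)=O)CCCCc1ccccc1OC)OCC=C`.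

The forecaster reasoned that the charge on O1 would be shared through the ring as far as the carbonyl oxygen. It reasoned that the ring oxygen would withdraw further density. The forecaster concluded that O1 would be a fairly weak, soft nucleophile, far less eager than an alkoxide. The barrier should then be clearly positive, in the forecaster's view. The forecaster assumed that the chain on the neighbouring ring carbon would cost little at a primary carbon such as C8. The forecaster expected the vinyl group to stabilize the transition state through the overlap of its pi system. It judged bromide a good leaving group. From these points the forecaster inferred a single figure for the barrier. The forecaster reasoned that a stabilized oxygen nucleophile and a good leaving group should give a moderately central transition state. It inferred from this a stretched carbon-bromine bond and a forming carbon-oxygen bond well beyond its final length, with a figure for each.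

Now to the calculation. Geometries and energies are those of OrbMol v2, which is a neural network potential. Counting starts at the partners' complex, in gas-phase electronic energy, unless said otherwise. For the substrate and the allyl bromide, the step has an 18.9 kcal/mol barrier. The blind guess of 14.0 kcal/mol for the barrier turned out 4.9 kcal/mol too low. The path started from a single starting conformer.

The next question concerns the bonds at the saddle point, and here GFN2-xTB yielded both the charges and the Wiberg bond orders. The two bonds on either side of C8 appear as O1-C8 with a bond order of 0.35 at the transition state and C8-Br2 with a bond order of 0.41. On the ring side of O1, the calculation gives C9-O1 with a bond order of 1.38. The atoms around C8 show O1-C8-Br2 at 165° in the transition state. Between the partners, the substrate has given up charge at the saddle point, and the allyl bromide has taken up charge at the transition state.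

That leaves the distances. The carbon-bromine bond appears with C8-Br2 of length 1.98 Å at the start of the path, set beside C8-Br2 of length 2.56 Å in the transition state. The forecast of 2.35 Å for C8-Br2 was 0.21 Å too short. The carbon-oxygen bond appears with O1-C8 measuring 1.46 Å at the product end of the path, set beside O1-C8 at 1.97 Å in the transition state. On this distance, the guess of 2.03 Å for O1-C8 proved 0.06 Å too long. The potential imitates ωB97M-V in def2-TZVPD.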